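The question is how high the barrier of `c1ncsc1/C=C/C(/[CH:3]=[CH:1]/c1cncs1)=O.[CH:7]1=[CH:2][CH:4]=[CH:8]C1>>O=C([C@H:3]1[C@@H:1]([C@@H:7]2C[C@H:8]1[CH:4]=[CH:2]2)c1scnc1)/C=C/c1cncs1` is and how long C1-C7 and C3-C8 are at the saddle point.

The forecaster thought that the cyclopentadiene would act as an electron-rich diene and that the C3-C1 alkene of the substrate would act as the dienophile. The forecaster reasoned that the carbonyl group would polarise this alkene and would make C1 the electrophilic end. It expected C1-C7 to be the shorter of the two new bonds at the transition state. It reasoned that C3 should stay behind because negative charge from the diene would gather there and pass into the carbonyl group. The forecaster judged that the thiazolyl ring on C1 might soften this difference, and that the polarisation by the ketone should outweigh it. It thought that the second vinyl arm would help to spread charge through the carbonyl group. The forecaster concluded that the two lengths should stay clearly apart.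

The forecaster judged that the reactivity of the cyclopentadiene should favour the step. It expected the heteroaryl substituent on C1 to add to the barrier of a simple enone. It reasoned that conjugation of the alkene with the ring and the carbonyl group would be partly lost at the transition state. It also assumed that stacking and dispersion between the partners would stabilise the reactant side and raise the apparent barrier.

The drawing shows a Diels-Alder reaction.

A neural network potential named OrbMol v2 gave energies and coordinates. The potential stands in for ωB97M-V/def2-TZVPD. A small network taught on like steps at the potential's target DFT level corrected both geometries and energies.

Counting starts at the complex of the two partners, with gas-phase electronic energy.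

The calculation arrives at a 19.3 kcal/mol barrier. The barrier counts from one conformer and arrangement of the partners, and a lower one is not ruled out.

The blind forecast of 18.0 kcal/mol for the barrier ended up 1.3 kcal/mol too low.

On the product side stands a reaction energy of -19.2 kcal/mol from the first minimum to the last. The product holds both new bonds, with C1-C7 measuring 1.57 Å in the path's last minimum and a C3-C8 distance of 1.57 Å at the product end.

Charges and Wiberg bond orders are from GFN2-xTB.

Around the ring of the cyclopentadiene, the transition state shows a bond order of 1.42 for C7-C2 at the saddle point, a bond order of 1.41 for C2-C4 and a bond order of 1.47 for C4-C8. The alkene carbons of the substrate carry a bond order of 1.39 for C3-C1.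

The new bond at C1 has a bond order of 0.37 for C1-C7 and a C1-C7 distance of 2.11 Å in the transition structure.

The guess of 2.09 Å for C1-C7 came out 0.02 Å too short.

For the new bond at C3, the computed structure has a bond order of 0.28 for C3-C8 and a C3-C8 distance of 2.27 Å in the transition structure.

The forecast of 2.50 Å for C3-C8 was 0.23 Å too long. The carbonyl group on the alkene lies under the diene (endo), and the other approach is not told here.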